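`[NH:9]=[CH2:4].[H]/N=N/[CH:2]([C:8]#C)[NH2:5]`

The ring of atoms in which the bonds change, C4, C8, C2, N5, H5 and N9 at the saddle point, has six members in this reaction: `[NH:9]=[CH2:4].[H]/N=N/[CH:2]([C:8]#C)[NH2:5]>>[H]/N=N/[CH:2]=[N:5]/[H].C#[C:8][CH2:4][NH2:9]`. Sorted by what happens to the bonds, this step stands with steps that start from two molecules, from a public data set, recomputed at one level, in which likewise a carbon-carbon bond forms, a hydrogen-nitrogen bond forms, a carbon-carbon bond breaks, a hydrogen-nitrogen bond breaks, a carbon-nitrogen single bond becomes a double bond and a carbon-nitrogen double bond becomes a single bond. In the steps of one class the same bonds change and the same ones share an atom; the members have at most 10 non-hydrogen atoms.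

One molecule, `[CH2:4]=[NH:9]`, is an imine: C4 is a methylene carbon doubly bonded to N9, and N9 carries one hydrogen. The other molecule, `[H]/N=N/[CH:2]([NH2:5])[C:8]#C`, is an open chain built on C2, a carbon with one hydrogen and three substituents: an ethynyl group, an amino group whose nitrogen is N5, and a diazenyl group that ends in a hydrogen. C8 is the inner carbon of the ethynyl group, the one bonded to C2, and H5 is one of the two hydrogens on N5.

Two bonds form and two break. C4-C8 forms, joining the ethynyl group to the methylene carbon, while C8-C2 breaks. N9-H5 forms and H5-N5 breaks, which places H5 on the imine nitrogen. C2-N5 rises to a double bond and C4-N9 drops to a single bond. New in `[H]/[N:5]=[CH:2]/N=N/[H]` is the double bond between C2 and N5: C2 bears one hydrogen and the diazenyl group, and N5 bears one hydrogen. New in `C#[C:8][CH2:4][NH2:9]` is the bond C4-C8: C4 is a methylene carbon between the ethynyl group and N9, and N9 is an amino nitrogen with two hydrogens.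

In this class two molecules meet at the saddle point; level, geometries and harmonic frequencies: B3LYP-D3(BJ)/def2-SVP; ideal gases, 298.15 K, 1 atm each; barriers count from the separated molecules. Three terms lead from the electronic barrier to the free energy of activation: zero-point energy, thermal enthalpy, and minus the temperature times the entropy, each as a change. This step's barrier goes from 40.1 kcal/mol in electronic energy to 50.8 kcal/mol in free energy: by +10.7 kcal/mol. At the saddle point the two partners travel and tumble as one body; the free motion that is lost shows in the entropy term, +12.7 kcal/mol by itself. In the 91 steps counted for this class the median correction is +10.5 kcal/mol, four in five from +8.4 kcal/mol to +11.7 kcal/mol; this step's correction lies inside that range. With only the electronic barrier of a further step in hand: add 10.5 kcal/mol, keep 2.1 kcal/mol as margin; at least four of five counted steps lay inside. Applied here the rule yields 50.6 kcal/mol, the calculation 50.8 kcal/mol; that leaves 0.2 kcal/mol, which is inside the margin. This step's electronic barrier is better taken from ωB97M-V/def2-TZVP, which on the same geometries gives 54.0 kcal/mol.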